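A: What does this step change in the molecule, and what margin should I keep on its barrier?

B: Start with what the drawing puts on the reacting atoms: `c1cc(/[C:3]([CH3:6])=[CH:9]/[CH:8]=[O:5])co1>>c1cc([C:3](=[CH2:6])/[CH:9]=[CH:8]\[OH:5])co1` has a methyl group, C6, on C3, and an aldehyde group, C8 with O5, at the other end of the C3-C9 double bond. As drawn, from left to right, this step is a [1,5] sigmatropic shift of hydrogen from a methyl group, cis to the carbonyl group, to the oxygen of an enone or enal, giving a dienol.

The reactant is `[CH3:6]/[C:3](=[CH:9]\[CH:8]=[O:5])c1ccoc1`, an enal with a furan ring as its substituent. C3 carries that ring beside the methyl group, bonded through a ring carbon one atom removed from the ring oxygen. H6 is one of the three hydrogens on C6. C9 and C8 each bear one hydrogen, and O5 is the carbonyl oxygen on C8, with no hydrogen of its own.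

Two drawn bonds to hydrogen change: the H6-C6 bond breaks, and the H6-O5 bond forms. Along the chain between those atoms, C6-C3 rises to a double bond, C3-C9 drops to a single bond, C9-C8 rises to a double bond, and C8-O5 drops to a single bond.

The product is `[CH2:6]=[C:3](/[CH:9]=[CH:8]\[OH:5])c1ccoc1`, a dienol: C6 is now a methylene end with two hydrogens, and O5 is a hydroxyl oxygen bearing the former H6.

The two barriers are taken from the reactant at its lowest located minimum; one level serves throughout, B3LYP-D3(BJ)/def2-SVP, for geometries and harmonic frequencies too; free energies are for an ideal gas at 1 atm, 298.15 K; in this class one molecule passes through the saddle point. Three terms lead from the electronic barrier to the free energy of activation: zero-point energy, thermal enthalpy, and minus the temperature times the entropy, each as a change. For this step the calculation gives 27.5 kcal/mol in electronic energy and 25.8 kcal/mol in free energy: its correction is -1.7 kcal/mol. 225 of this class's steps give a median correction of -1.6 kcal/mol; their middle four fifths span -2.0 kcal/mol to -1.2 kcal/mol; the step told here lies inside that range. An estimate for a further step of the class: its electronic barrier with 1.6 kcal/mol taken off, give or take 0.4 kcal/mol; at least four counted steps in five bear that out. Here: 27.5 kcal/mol less 1.6 kcal/mol leaves 25.9 kcal/mol, against 25.8 kcal/mol computed: 0.1 kcal/mol apart, inside the margin.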